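Problem: for the step `O[C:2](CO[CH:4](O)[OH:7])=[O:5]>>O[CH:2](CO[C:4](O)=[O:7])[OH:5]`, how high is the barrier, and what is the reaction energy? On the convention of the answer: the level is B3LYP-D3/TZVP in the gas phase and the energies are given in electronic energy, unless something else is named; a barrier is counted from the reactant as the data set optimised it on its own. The energies are the RGD1 data set's own, at B3LYP-D3/TZVP; the set assigned the saddle point to this reaction with a trained classifier and reports no path followed from it at a DFT level; bond orders and charges are ours, at B3LYP-D3(BJ)/def2-SVP on the data set's geometries.

Solution. The drawn structures come first. In the reactant, C4 carries H4, a hydroxyl group made of O7 and H7, a further hydroxyl group and an ether oxygen. That ether oxygen is bonded to a methylene carbon, and the methylene carbon is bonded to C2, the carbon of the acid group, which holds O5 by a double bond. In the product, the former H4 stands on C2 and the former H7 stands on O5. Two hydrogens have therefore changed places within one molecule. C2-H4 forms and C4-H4 breaks. O5-H7 forms and O7-H7 breaks. C4-O7 rises to a double bond, and C2-O5 drops to a single bond. The six reacting atoms C4, H4, C2, O5, H7 and O7 close a ring at the saddle point. The product side is one molecule.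

What does a solver have to settle? How high the saddle point lies, and how stretched the two breaking bonds are there.

The forecaster reasoned that H4 would go over as a hydride to the carbonyl carbon of the acid group. It reasoned that such a carbonyl should accept a hydride poorly, because its own hydroxyl group would feed electron density into it. The forecaster pictured H4 held between two carbons at a bent angle, and it expected a high barrier from that. It thought that the accompanying proton shift should take something off the barrier, since charge would not pile up on O5. The forecaster expected the product to lie below the reactant. It inferred that the breaking carbon-hydrogen bond should be stretched well beyond its normal length, and that the breaking oxygen-hydrogen bond should be lengthened to a smaller degree.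

For the height, the calculation gives a 50.1 kcal/mol barrier in electronic energy at B3LYP-D3/TZVP in the gas phase (above the reactant as the data set optimised it on its own). On that quantity, the blind forecast of 38.0 kcal/mol for the barrier in electronic energy at B3LYP-D3/TZVP in the gas phase (above the reactant as the data set optimised it on its own) came out 12.1 kcal/mol too low. Between the two sides the calculation gives a reaction energy of -4.3 kcal/mol in electronic energy at B3LYP-D3/TZVP in the gas phase (between the molecules of the two sides, each as the data set optimised it on its own). For the way back it gives a 54.4 kcal/mol reverse barrier in electronic energy at B3LYP-D3/TZVP in the gas phase (above the product as the data set optimised it on its own).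

Next comes the geometry of the ring. The calculation places the four bonds to the two hydrogens at 1.36 Å for C2-H4 and 1.30 Å for O5-H7 and 1.47 Å for C4-H4 and 1.14 Å for O7-H7 at the transition state. On the bond from the donor carbon to H4: the forecast of 1.40 Å for C4-H4 came out 0.07 Å too short, which counts as a hit. On the hydroxyl bond that gives up H7: the forecast of 1.22 Å for O7-H7 came out 0.08 Å too long, which counts as a hit.

How far has each bond come? A word on the measure is needed here: the charges are IAO charges and the bond orders are of Wiberg's kind, in the IAO basis, at B3LYP-D3(BJ)/def2-SVP on the data set's geometries. For the two bonds to H4, C2-H4 has made 54% of its change in bond order at the transition state, and C4-H4 has made 59% of its change in bond order. For the two bonds to H7, O5-H7 has made 40% of its change in bond order, and O7-H7 has made 40% of its change in bond order; at the transition state, O5-H7 and O7-H7 are about equally far along. Over all four, on average the four forming and breaking bonds stand at 48% of their change in bond order at the transition state, and the saddle point is central. The calculation also gives a synchronicity of 0.88 at the transition state. The two carbon-oxygen bonds of the ring appear as C4-O7 with a bond order of 1.29 at the transition state and C2-O5 with a bond order of 1.30. What do the two moving hydrogens carry? The calculation finds a charge of 0.02 e on H4 and a charge of 0.34 e on H7.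

The answer: a barrier of 50.1 kcal/mol in electronic energy at B3LYP-D3/TZVP in the gas phase (above the reactant as the data set optimised it on its own); a reaction energy of -4.3 kcal/mol in electronic energy at B3LYP-D3/TZVP in the gas phase (between the molecules of the two sides, each as the data set optimised it on its own).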